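Two bonds have to be made in `C=C[N:6]=[N+:1]=[N-:4].C[C:9](C1CCC1)=[CH2:5]>>C=C[N:6]1[N:1]=[N:4][C@:9](C)(C2CCC2)[CH2:5]1`, N6-C5 and N4-C9, and none has to break outright. N6-N1 drops to a single bond. C5-C9 drops to a single bond as well. The step drawn here, read from left to right, is a 1,3-dipolar cycloaddition of an azide to an alkene.

Check the drawing atom by atom. The azide is a chain of three nitrogens, N6, N1 and N4, with a vinyl group on N6. N1 carries the formal plus charge and N4 the formal minus charge. The alkene has C5 as a bare methylene end, and C9 carries a methyl group and a cyclobutyl ring of four carbons. The labels settle which atom goes where: N6 is to end up on C5, and N4 on C9. In the drawn product N6, N1, N4, C9 and C5 form a ring of five atoms. The vinyl group stays on N6, and C9 keeps its methyl group and its cyclobutyl ring. N1 and N4 are joined by a double bond as drawn, and the formal charges are gone.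

Nothing in that drawing says what any of this costs, and a sceptic takes no height from a sketch. Terms come ahead of any number. Unless something else is named, an energy here is an electronic energy at B3LYP-D3(BJ)/def2-SVP in the gas phase and a barrier is counted from the complex of the two partners. The bond orders are of Wiberg's kind, in the IAO basis and the charges are IAO charges.

How far apart do N6 and C5 stand, and N4 and C9, near the start of the stretch? Once 2% of the stretch of the path in which the bonds change lies behind, the electronic energy at B3LYP-D3(BJ)/def2-SVP in the gas phase has come to 11.5 kcal/mol above the complex of the two partners; N6-C5 measures 2.52 Å (bond order 0.06), N4-C9 measures 2.62 Å (0.05).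

Where, then, does the transition state lie? The transition state lies at 42% of the stretch of the path in which the bonds change.

How far have the two forming bonds come at that saddle point? Early or late is judged here by the bond orders: on average the two forming bonds have come 34% of their way at the transition state (early under 40%, late over 60%), which makes it early; the place on the way, in per cent of the stretch, is a second measure.

How high does that saddle point stand? The path carries a barrier that comes to 19.8 kcal/mol in electronic energy above the complex of the two partners at B3LYP-D3(BJ)/def2-SVP in the gas phase. A second method gives a barrier that comes to 25.2 kcal/mol in electronic energy above the complex of the two partners at ωB97M-V/def2-TZVP//B3LYP-D3(BJ)/def2-SVP in the gas phase.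

The path has a single stage.

What do N6-C5 and N4-C9 measure beyond the saddle point? Once 74% of the stretch of the path in which the bonds change lies behind, the electronic energy at B3LYP-D3(BJ)/def2-SVP in the gas phase has come to 8.1 kcal/mol above the complex of the two partners; N6-C5 measures 1.84 Å (bond order 0.71), N4-C9 measures 1.81 Å (0.72). The path goes on beyond the point at 74% of that stretch: the energy there is still 31.5 kcal/mol above the minimum at the product end of the path. The calculation gives a -23.4 kcal/mol reaction energy in electronic energy between the minima at the two ends of the path at B3LYP-D3(BJ)/def2-SVP in the gas phase.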